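`CC(C)/[CH:5]=[S+:8]/[O-:2].[CH:7]#[CH:1]`

For the step below, what barrier does each level of theory give, and how far does each stand from the level at which the geometry was found?

The structures come first. C5 carries an isopropyl group and one hydrogen, and it is doubly bonded to S8, which bears the formal positive charge. S8 also holds O2, which bears the formal negative charge. The alkyne has no substituent: C7 and C1 each carry one hydrogen and nothing else. The reaction as drawn is `CC(C)/[CH:5]=[S+:8]/[O-:2].[CH:7]#[CH:1]>>CC(C)[C@H:5]1[S:8][O:2][CH:1]=[CH:7]1`. The step drawn here, read from left to right, is a 1,3-dipolar cycloaddition of a sulfine (a thiocarbonyl oxide) to an alkyne.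

Reading the two sides, C5-C7 forms and O2-C1 forms, and a ring of five atoms closes in the product: C5, S8, O2, C1 and C7. C5-S8 drops to a single bond. C7-C1 is a triple bond on the left and a double bond on the right. At the saddle point the reacting atoms form a ring of five atoms.

The saddle point and the minima on both sides were optimised at B3LYP-D3(BJ)/def2-SVP in the gas phase. Every other level is a single point on those geometries. How high is the barrier at each level? What reaction energy goes with each? How large is each shift?

For the energies, barriers are counted from the separated molecules; unless something else is named they are given in electronic energy, in the gas phase, at B3LYP-D3(BJ)/def2-SVP. The calculation starts from a barrier of 11.5 kcal/mol in electronic energy above the separated molecules at B3LYP-D3(BJ)/def2-SVP in the gas phase. With the same functional and another basis set, the energies on those geometries come to a barrier of 11.3 kcal/mol in electronic energy above the separated molecules at B3LYP-D3(BJ)/6-31G(d)//B3LYP-D3(BJ)/def2-SVP in the gas phase. On that basis set, another functional yields a barrier of 14.4 kcal/mol in electronic energy above the separated molecules at M06-2X/6-31G(d)//B3LYP-D3(BJ)/def2-SVP in the gas phase. The remaining level, with a functional and a basis set of its own, gives a barrier of 19.0 kcal/mol in electronic energy above the separated molecules at ωB97X-D/6-311+G(d,p)//B3LYP-D3(BJ)/def2-SVP in the gas phase.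

Now the reaction energies, taken in the same order of levels. Here the calculation begins with a reaction energy in electronic energy between the separate, relaxed molecules of the two sides at B3LYP-D3(BJ)/def2-SVP in the gas phase that comes to -67.5 kcal/mol. The other basis set has a reaction energy in electronic energy between the separate, relaxed molecules of the two sides at B3LYP-D3(BJ)/6-31G(d)//B3LYP-D3(BJ)/def2-SVP in the gas phase that comes to -66.5 kcal/mol. The second functional brings a reaction energy in electronic energy between the separate, relaxed molecules of the two sides at M06-2X/6-31G(d)//B3LYP-D3(BJ)/def2-SVP in the gas phase that comes to -71.3 kcal/mol. The remaining level closes the series with a reaction energy in electronic energy between the separate, relaxed molecules of the two sides at ωB97X-D/6-311+G(d,p)//B3LYP-D3(BJ)/def2-SVP in the gas phase that comes to -61.6 kcal/mol.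

The shifts of the barrier remain, again in that order. For the other basis set, set against B3LYP-D3(BJ)/def2-SVP, B3LYP-D3(BJ)/6-31G(d)//B3LYP-D3(BJ)/def2-SVP moves the barrier, counted from the separated molecules, by 0.2 kcal/mol, which counts as about the same, both in electronic energy in the gas phase. Turning to the second functional, set against B3LYP-D3(BJ)/def2-SVP, M06-2X/6-31G(d)//B3LYP-D3(BJ)/def2-SVP raises the barrier, counted from the separated molecules, by 3.0 kcal/mol, both in electronic energy in the gas phase. For the remaining level, set against B3LYP-D3(BJ)/def2-SVP, ωB97X-D/6-311+G(d,p)//B3LYP-D3(BJ)/def2-SVP raises the barrier, counted from the separated molecules, by 7.5 kcal/mol, both in electronic energy in the gas phase. Outside that comparison, ωB97M-V/def2-TZVP, which benchmarks usually find more accurate, gives this step a barrier of 21.7 kcal/mol and a reaction energy of -53.8 kcal/mol on the same geometries.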